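`C1CC([C:2]([C:8]2=[C:7]([CH3:5])CCC2)=[O:3])C1`

C2 is a carbonyl carbon: it carries O3, a cyclobutyl group and C8. C8 belongs to a five-membered ring and is double-bonded to C7, its neighbour in that ring. C7 carries the methyl carbon C5, and C5 holds H5. The step as drawn is `C1CC([C:2]([C:8]2=[C:7]([CH3:5])CCC2)=[O:3])C1>>C1CC(/[C:2](=[C:8]2\CCC[C:7]2=[CH2:5])[OH:3])C1`.

As drawn, from left to right, this step is a [1,5] sigmatropic shift of hydrogen from a methyl group, cis to the carbonyl group, to the oxygen of an enone or enal, giving a dienol.

Which bonds change? The H5-C5 bond breaks and the H5-O3 bond forms. C5-C7 rises to a double bond and C8-C2 rises to a double bond. C7-C8 drops to a single bond, and C2-O3 drops to a single bond. The five-membered ring stays intact, and the cyclobutyl group stays on C2.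

What should the structures cost? The forecaster reasoned that the reactant held a carbonyl conjugated with a tetrasubstituted ring alkene. It reasoned that giving up the carbonyl for the enol would carry the usual keto to enol penalty. It thought the extended conjugation of the dienol would offset part of that penalty, and it expected the move of the ring alkene to a less substituted position to add to it. The forecaster expected the step to be clearly uphill.

What about the climb? The forecaster reasoned that the methyl hydrogen would have to bend toward the oxygen while the conjugated system reorganized, and it thought the cyclobutyl group would be a spectator.

How high is the saddle point? Unless the sentence names something else, read every energy as electronic energy at ωB97M-V/def2-TZVP on geometries from B3LYP-D3(BJ)/def2-SVP in the gas phase and every barrier as measured from the reactant at its lowest located minimum. On that footing the calculation reaches a barrier of 32.1 kcal/mol above the reactant at its lowest located minimum, in electronic energy at ωB97M-V/def2-TZVP//B3LYP-D3(BJ)/def2-SVP in the gas phase. The blind forecast of 38.0 kcal/mol for the barrier in electronic energy above the reactant at its lowest located minimum at ωB97M-V/def2-TZVP//B3LYP-D3(BJ)/def2-SVP in the gas phase turned out 5.9 kcal/mol too high.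

What does the kind of energy do to that number? Zero-point energy is the vibrational energy that a molecule keeps even at absolute zero. Including it brings a barrier of 29.5 kcal/mol above the reactant at its lowest located minimum, in electronic energy with zero-point energy at ωB97M-V/def2-TZVP//B3LYP-D3(BJ)/def2-SVP in the gas phase. Enthalpy gives a barrier of 28.7 kcal/mol above the reactant at its lowest located minimum, in enthalpy at ωB97M-V/def2-TZVP//B3LYP-D3(BJ)/def2-SVP in the gas phase. Free energy comes next, with a barrier of 30.7 kcal/mol above the reactant at its lowest located minimum, in free energy (harmonic, 1 atm) at ωB97M-V/def2-TZVP//B3LYP-D3(BJ)/def2-SVP in the gas phase. The treatment of low modes yields a barrier of 30.3 kcal/mol above the reactant at its lowest located minimum, in free energy (low modes after Grimme, 1 atm) at ωB97M-V/def2-TZVP//B3LYP-D3(BJ)/def2-SVP in the gas phase. Turning to the molar standard state, the harmonic treatment has a barrier of 30.7 kcal/mol above the reactant at its lowest located minimum, in free energy (harmonic, 1 M) at ωB97M-V/def2-TZVP//B3LYP-D3(BJ)/def2-SVP in the gas phase. The low-mode treatment at that standard state has a barrier of 30.3 kcal/mol above the reactant at its lowest located minimum, in free energy (low modes after Grimme, 1 M) at ωB97M-V/def2-TZVP//B3LYP-D3(BJ)/def2-SVP in the gas phase.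

From where is the count made? The minimum at the reactant end of the path is a starting point of its own, and from it the climb comes out as a barrier of 32.0 kcal/mol above the minimum at the reactant end of the path, in electronic energy at ωB97M-V/def2-TZVP//B3LYP-D3(BJ)/def2-SVP in the gas phase.

Where does the step lead? The blind forecast of 12.0 kcal/mol for the reaction energy in electronic energy between the reactant and the product, each at its lowest located minimum at ωB97M-V/def2-TZVP//B3LYP-D3(BJ)/def2-SVP in the gas phase turned out 1.1 kcal/mol too low, which counts as a hit. The path ends with a 13.0 kcal/mol reaction energy between the minima at the two ends of the path, in electronic energy at ωB97M-V/def2-TZVP//B3LYP-D3(BJ)/def2-SVP in the gas phase. The step also has a 13.1 kcal/mol reaction energy between the reactant and the product, each at its lowest located minimum, in electronic energy at ωB97M-V/def2-TZVP//B3LYP-D3(BJ)/def2-SVP in the gas phase. The calculation further shows a 13.5 kcal/mol reaction energy between the minima at the two ends of the path, in electronic energy at B3LYP-D3(BJ)/def2-SVP in the gas phase.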